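Of the bonds at stake in `C[CH:8]=[C:1]=O.COC[CH:3]=[O:7]>>COC[C@H:3]1[C@H:8](C)[C:1](=O)[O:7]1`, C8-C3 and C1-O7 are the two that have to be made, while C8-C1 and C3-O7 each drop to a single bond. Nothing is cut outright: every pair of atoms joined in the reactants stays joined in the product. The step drawn here, read from left to right, is a [2+2] cycloaddition of a ketene with a carbonyl compound to a beta-lactone.

The ketene `C[CH:8]=[C:1]=O` is methylketene. Its C1 stands between two double bonds, one to C8 and one to an oxygen atom that carries no label and belongs to none of the changes named above. C1 bears no hydrogen, and C8 bears a methyl group and one hydrogen atom. The carbonyl compound `COC[CH:3]=[O:7]` is the aldehyde methoxyacetaldehyde. Here C3 is double-bonded to O7 and bears one hydrogen atom and a methoxymethyl group, whose methylene carbon links C3 to the methoxy oxygen. Each reactant brings one double bond to the reaction: C8-C1 from the ketene and C3-O7 from the aldehyde. The labels fix how the ends pair up. C8 meets the carbonyl carbon C3, giving a new carbon-carbon bond, and C1 meets the carbonyl oxygen O7, giving a new carbon-oxygen bond. All the species as drawn are neutral.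

What is new in the product `COC[C@@H:3]1[O:7][C:1](=O)[C@H:8]1C` is a four-membered ring of C3, C8, C1 and O7. C1 is now a ring carbonyl carbon, bonded to O7 and C8 and still double-bonded to its unlabelled oxygen. C3 now bears the hydrogen atom and the methoxymethyl group as a ring carbon, and C8 the hydrogen atom and the methyl group, each drawn with a defined configuration.

Both barriers are electronic energies in the gas phase, counted from the separated molecules, on geometries from B3LYP-D3(BJ)/def2-SVP. This step's barrier is 22.9 kcal/mol at M06-2X/def2-TZVP and 21.9 kcal/mol at ωB97M-V/def2-TZVP: it moves by -1.0 kcal/mol. The class's own record, 357 steps computed alike: a median move of -0.9 kcal/mol, eight of ten from -1.3 kcal/mol to 0.0 kcal/mol: this step lies inside that span. A next step of this class computed alike: its barrier at M06-2X/def2-TZVP plus the class's median, give or take 0.9 kcal/mol, is what to expect at ωB97M-V/def2-TZVP: it held in eight of ten or more of these steps. For this step too the sum came within the allowance: 22.0 kcal/mol, 0.1 kcal/mol from its barrier at ωB97M-V/def2-TZVP.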